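The bonds to be made stand in the reaction as drawn, `C/[N+:3]([CH2-:4])=[CH:2]/C#N.FC(F)(F)C(F)(F)[CH:1]=[CH2:5]>>C[N:3]1[CH2:4][CH2:5][C@@H:1](C(F)(F)C(F)(F)F)[C@@H:2]1C#N`: C2-C1 forms, and C4-C5 forms.

As drawn, from left to right, this step is a 1,3-dipolar cycloaddition of an azomethine ylide to an alkene.

Which molecule brings which atoms? The ylide is an open chain built on three atoms, C2, N3 and C4. N3 carries the formal positive charge and a methyl group, and it is joined by a double bond to C2. C2 bears one hydrogen and the cyano group. C4 is a methylene end with the formal negative charge. The alkene has C1 doubly bonded to C5. C5 is a methylene end, and C1 bears one hydrogen and the pentafluoroethyl group.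

What do the new bonds join? C2-C1, a new bond, joins the carbon with the cyano group to the alkene carbon with the pentafluoroethyl group. C4-C5, a new bond, joins the two methylene ends.

What is gone? No atom leaves its partner, and no bond breaks outright. C1-C5 drops to a single bond. The nitrogen-carbon double bond of the ylide is a single bond in the product, and the two formal charges are gone.

What does the product look like? Every atom of the two reactants stands in one molecule, a neutral saturated ring of five atoms with one nitrogen, which carries the methyl group. The ring runs N3, C4, C5, C1, C2 and back to N3. C4 and C5 each carry two hydrogens. C1 and C2 are stereocentres, each drawn with its configuration.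

By reaction energy is meant the difference between the separate, relaxed molecules of the two sides; the comparison is of electronic energies in the gas phase; both levels are run on one set of geometries, from B3LYP-D3(BJ)/def2-SVP. This step's reaction energy is -60.5 kcal/mol at M06-2X/def2-TZVP and -64.7 kcal/mol at ωB97M-V/def2-TZVP; the shift is -4.2 kcal/mol. Within the class, over 449 counted steps, the median shift is -4.5 kcal/mol and eight of ten fall between -5.3 kcal/mol and -3.6 kcal/mol; this step, one of those counted, lies inside that span. For a further step of this class, its reaction energy at M06-2X/def2-TZVP less 4.5 kcal/mol stands for the one at ωB97M-V/def2-TZVP, with a margin of 0.9 kcal/mol (how far that span reaches from its median); the margin tells how well the one level can stand in for the other in this class, not how accurate either is. On this step: -60.5 kcal/mol less 4.5 kcal/mol gives -65.0 kcal/mol; the calculation at ωB97M-V/def2-TZVP has -64.7 kcal/mol; the difference, 0.3 kcal/mol, is inside the margin.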